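Picture yourself handed two drawings and nothing else. The forecaster thought at once of a double transfer of hydrogen around a ring, with both hydrogens leaving one molecule for the other. Before you follow that thought, fix the names: partner A is `C=[CH:4][CH3:7]`, which bears C4, H4, H7 and C7, and partner B is `[O:3]=[C:1](O)O`, which bears C1 and O3. The whole change, with labels, is `O[C:1](O)=[O:3].C=[CH:4][CH3:7]>>C=[C:4]=[CH2:7].O[CH:1](O)[OH:3]`.

What can you read off the drawing? C4-H4 breaks and C7-H7 breaks. H4-C1 forms and H7-O3 forms. The carbon skeleton of `C=[CH:4][CH3:7]` ends as `C=[C:4]=[CH2:7]`, and `[O:3]=[C:1](O)O` ends as `O[CH:1](O)[OH:3]`. Count the reacting atoms C4, H4, C1, O3, H7 and C7, and you have a ring of six.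

Now the reasoning from the structures alone. The forecaster pictured H4 moving like a hydride toward the carbonyl carbon and pictured H7 moving like a proton toward the carbonyl oxygen. The forecaster reasoned that a hydrogen on a doubly bonded carbon would be among the hardest of its kind to pull off. It reasoned that the two hydroxyl groups on the carbonyl carbon would steady the carbonyl group, and that they would make that carbon a poorer taker of H4. The forecaster argued that the new double bond in the hydrocarbon would be worth less than the carbonyl double bond given up. The forecaster held that the allylic hydrogen would be easy to remove, but it thought that this help would be outweighed. From all this the step was expected to cost a great deal of energy, and the barrier was expected to be very high.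

What follows for the look of the saddle point? The forecaster concluded that a transfer so costly should have a transition state like its products, with both new bonds clearly bonding and both old bonds stretched. The forecaster guessed that the bond from H4 to carbon would be the longer of the two new bonds, since it thought that a proton going to oxygen would run ahead of a hydride going to carbon.

Turn now to the calculated geometry. Where do the four bonds to hydrogen stand? The calculation gives 1.28 Å for H4-C1 and 1.13 Å for H7-O3 and 1.41 Å for C4-H4 and 1.49 Å for C7-H7 at the transition state. For scale, the two old bonds start from a C4-H4 distance of 1.10 Å at the reactant end of the path and a C7-H7 distance of 1.10 Å. The two new ones end at an H4-C1 distance of 1.11 Å at the product end of the path and an H7-O3 distance of 0.97 Å.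

Lengths are one measure; you can also ask how much bonding there is. A word on terms: by bond order is meant the Wiberg bond order in the IAO basis, by charge the IAO charge, at B3LYP-D3(BJ)/def2-SVP. At the saddle point the calculation finds that the bond order of H4-C1 at the transition state, 0.54, and that of H7-O3, 0.54, are about the same. For the four bonds as a group, on average the four forming and breaking bonds stand at 63% of their change in bond order at the transition state. As for the course of the path, along the path the bonds change in one stage.

How high is the climb? A convention comes in here: energies are given in electronic energy at ωB97M-V/def2-TZVP//B3LYP-D3(BJ)/def2-SVP in the gas phase, unless something else is named, and a barrier is counted from the complex of the two partners. The calculation gives a barrier of 87.8 kcal/mol in electronic energy above the complex of the two partners at ωB97M-V/def2-TZVP//B3LYP-D3(BJ)/def2-SVP in the gas phase. From end to end it gives a reaction energy of 45.8 kcal/mol in electronic energy between the minima at the two ends of the path at ωB97M-V/def2-TZVP//B3LYP-D3(BJ)/def2-SVP in the gas phase.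

Now go through the guesses one at a time. On the new bond to carbon, the blind forecast of 1.40 Å for H4-C1 at the transition state came out 0.12 Å too long, which counts as a hit. On the new bond to oxygen, the forecast of 1.20 Å for H7-O3 came out 0.07 Å too long, which counts as a hit. On the place of the saddle point along the path, the blind forecast that the transition state would be late holds: this is a late transition state. On the energy, the blind forecast of 68.0 kcal/mol for the barrier in electronic energy above the complex of the two partners at ωB97M-V/def2-TZVP//B3LYP-D3(BJ)/def2-SVP in the gas phase came out 19.8 kcal/mol too low.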